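Read from the structures, the step `FC(F)[C:7]#[N+:8][S-:3].c1coc([CH:4]=[O:2])n1>>FC(F)[C:7]1=[N:8][S:3][O:2][C@@H:4]1c1ncco1` places a difluoromethyl group on C7, while C4 carries a hydrogen and an oxazole ring. Partner A is `FC(F)[C:7]#[N+:8][S-:3]`, which bears S3, C7 and N8, and partner B is `[O:2]=[CH:4]c1ncco1`, which bears O2 and C4. In partner A, C7 and N8 are joined by a triple bond; N8 carries the formal positive charge and S3, at the end of the chain, the formal negative charge. In partner B, C4 and O2 are joined by a double bond. As drawn, from left to right, this step is a 1,3-dipolar cycloaddition of a nitrile sulfide to a carbonyl group. This way round is one of two ways in which these two partners could add; calculation alone does not settle which way such partners take in an experiment.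

Two bonds form, C7-C4 and S3-O2. The product holds a new five-membered ring. That ring runs through C7, N8, S3, O2 and C4; C4-O2 drops to a single bond, and C7-N8 is drawn as a double bond in the product. The structures leave several questions open. How long are the new bonds at the transition state, and how far has each one come? Where does the saddle point lie between the two ends? Which partner gives up charge? How high is the barrier, and where does the step end?

Bond orders are Wiberg bond orders in the IAO basis and charges are IAO charges, at B3LYP-D3(BJ)/def2-SVP. The optimised saddle point has lengths of 1.96 Å for C7-C4 and 2.43 Å for S3-O2 at the transition state. The closed ring has C7-C4 measuring 1.54 Å at the product end of the path and S3-O2 measuring 1.72 Å. In terms of bonding, the calculation finds a bond order of 0.44 for C7-C4 at the transition state and a bond order of 0.29 for S3-O2. How far does that take each bond? C7-C4 has made 47% of its change in bond order, and S3-O2 has made 34% of its change in bond order. On average the two forming bonds stand at 40% of their change in bond order. The two multiple bonds stand at a bond order of 2.02 for C7-N8 and a bond order of 1.50 for C4-O2. The saddle point is central, and along the path the bonds change in one stage.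

Now the flow of charge between the partners. Partner A has given up 0.23 e of charge at the transition state, and partner B has taken up 0.23 e of charge at the transition state. On the sulfur, the computed path has S3 with a charge of -0.03 e at the reactant end of the path and S3 with a charge of 0.30 e at the transition state. On the carbonyl oxygen, it has O2 with a charge of -0.35 e at the reactant end of the path and O2 with a charge of -0.44 e at the transition state.

The next question concerns energy, beginning with the price of bending each partner into shape. Unless the sentence names something else, read every energy as enthalpy at ωB97M-V/def2-TZVP on geometries from B3LYP-D3(BJ)/def2-SVP in the gas phase and every barrier as measured from the complex of the two partners. The electronic distortion energy of partner A at B3LYP-D3(BJ)/def2-SVP in the gas phase, 21.2 kcal/mol, is larger than that of partner B, 9.8 kcal/mol. Against this cost stands an electronic interaction energy of -22.4 kcal/mol between the two distorted partners at the transition state at B3LYP-D3(BJ)/def2-SVP in the gas phase. For the step as a whole, the climb comes out as a barrier of 17.9 kcal/mol at ωB97M-V/def2-TZVP//B3LYP-D3(BJ)/def2-SVP in the gas phase, in enthalpy, above the complex of the two partners. At the far end of the path, where the ring is closed, the step has a -23.6 kcal/mol reaction energy at ωB97M-V/def2-TZVP//B3LYP-D3(BJ)/def2-SVP in the gas phase, in enthalpy, between the minima at the two ends of the path.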